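In the reaction `Cc1cc[c:5]([O:1]/[CH:7]=[N:3]/C)nc1>>Cc1cc[c:5]([N:3](C)[CH:7]=[O:1])nc1`, C5-N3 forms and C5-O1 breaks. The step drawn here, read from left to right, is a Chapman rearrangement.

What is the starting molecule? It is built on a pyridine ring, with a methyl group on the ring carbon para to C5. C5 is a ring carbon with two ring neighbours: the ring nitrogen and a carbon with one hydrogen. O1 links C5 to C7, and C7 carries one hydrogen and a double bond to N3. N3 bears a methyl group.

What is the product? It is a formamide and an isomer of the starting molecule. N3 has three carbon partners in it: C5, C7 and its methyl group. The ring now carries nitrogen at C5, where the starting molecule has oxygen.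

What happens between O1, C7 and N3? O1-C7 rises to a double bond, and C7-N3 drops to a single bond. C7 keeps O1 and N3 as its partners on both sides of the arrow, with the double bond on the other atom.

Every structure stays as optimised in the gas phase; a solvent model changes the energy alone; as its zero a barrier has the reactant at its lowest located minimum; every barrier here is an electronic energy at B3LYP-D3(BJ)/def2-SVP. For this step the calculation gives a barrier of 40.7 kcal/mol in the gas phase and of 38.8 kcal/mol in a conductor-like polarizable continuum model of acetonitrile; the shift with the change of medium is -1.9 kcal/mol. Among the steps counted for the class, 151 in all, the shift of the barrier has -2.1 kcal/mol as its median and -3.5 kcal/mol to -1.1 kcal/mol as the span of eight in ten; this step, itself counted, lies within that span. With a further step of the class in view, take 2.1 kcal/mol off its barrier in the gas phase to estimate the one in the conductor-like model of acetonitrile, the margin being 1.4 kcal/mol (so far does the span reach from its median); the margin tells how well the one medium's barrier can stand in for the other's, nothing on the continuum model's accuracy; with 1.4 kcal/mol of margin on 2.1 kcal/mol, eight cases of ten share the sign of the shift, while its size runs from -3.5 kcal/mol to -1.1 kcal/mol. For the step at hand, 40.7 kcal/mol less 2.1 kcal/mol gives 38.6 kcal/mol, while the conductor-like model of acetonitrile gives 38.8 kcal/mol, so that 0.2 kcal/mol lies between the two, inside the margin; had nothing been taken off, 1.9 kcal/mol would lie between the two.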